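`Fc1c(F)c(F)c([C:1]([CH:8]=[C:7]=[O:9])=[O:5])c(F)c1F.C1C[C:6](=[O:3])C1`

Take your two drawings and look at what sits around the reacting atoms. Each molecule has a ketene end, with C8 doubly bonded to C7 and C7 doubly bonded to O9, and C8 is joined to the carbonyl carbon C1, which bears O5. The partner in both cases is cyclobutanone, `[O:3]=[C:6]1CCC1`, with its carbonyl pair C6 and O3. Which bonds must form? O5-C6 and C7-O3, and the two molecules close into one ring. Along the way C1-C8 rises to a double bond, and O5-C1, C7-C8 and C6-O3 each drop to a single bond.

What has been changed? One group, on C1: a pentafluorophenyl ring in `[O:9]=[C:7]=[CH:8][C:1](=[O:5])c1c(F)c(F)c(F)c(F)c1F`, a bromine atom in `[O:9]=[C:7]=[CH:8][C:1](=[O:5])Br`. C1 takes no new partner, yet it stands right next to O5, which takes a new bond.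

What would you guess from this alone? The forecaster pictured O3 reaching for C7 as the step that would set the barrier. It reasoned that bromine would withdraw electron density and conjugate weakly with the carbonyl, which should leave C7 open to O3. Small bromine should also leave the space around O5 free. The pentafluorophenyl ring would conjugate with the carbonyl and stabilize the reactant, and it would also stand in the way near O5. The forecaster concluded that the bromo member would have the lower barrier, and it guessed a figure for the gap.

Energies are given in electronic energy at ωB97M-V/def2-TZVP//B3LYP-D3(BJ)/def2-SVP in the gas phase, unless something else is named, and a barrier is counted from the separated molecules. Now the order of the two barriers: the blind forecast that the bromo member would have the lower barrier does not hold: the barrier in electronic energy above the separated molecules at ωB97M-V/def2-TZVP//B3LYP-D3(BJ)/def2-SVP in the gas phase for the bromo member, 2.9 kcal/mol, is higher than that for the pentafluorophenyl member, 1.3 kcal/mol. The blind forecast of 2.5 kcal/mol for the gap by which the bromo member would lie below the other, both barriers taken in electronic energy above the separated molecules at ωB97M-V/def2-TZVP//B3LYP-D3(BJ)/def2-SVP in the gas phase, came out 4.1 kcal/mol too large. Side by side, the barrier in electronic energy above the separated molecules at ωB97M-V/def2-TZVP//B3LYP-D3(BJ)/def2-SVP in the gas phase of the bromo member lies 1.6 kcal/mol above that of the pentafluorophenyl member.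

Now step inside the two transition states. By bond order is meant the Wiberg bond order in the IAO basis, by charge the IAO charge, at B3LYP-D3(BJ)/def2-SVP. Take O5-C6, the new bond at the atom beside C1. How far has it come? O5-C6 stands at 14% of its change in bond order at the transition state of the pentafluorophenyl member, and O5-C6 stands at 19% of its change in bond order at the transition state of the bromo member. Now C7-O3, the other new bond, and the same question. The share of its change in bond order that C7-O3 has made at the transition state of the bromo member, 53%, is larger than that at the transition state of the pentafluorophenyl member, 36%. Within each member, how do the two new bonds stand to each other? At the transition state of the pentafluorophenyl member, O5-C6 is less advanced than C7-O3, and at the transition state of the bromo member, O5-C6 is less advanced than C7-O3. Where on the path do these points lie? The transition state is early in both members.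

What about the carbons that take the new bonds? The two members are about the same in the charge on C7 and the charge on C6, all at the transition state. Where does the step end? The reaction energy in electronic energy between the separate, relaxed molecules of the two sides at ωB97M-V/def2-TZVP//B3LYP-D3(BJ)/def2-SVP in the gas phase for the pentafluorophenyl member, -29.8 kcal/mol, is lower than that for the bromo member, -19.4 kcal/mol. A second pair of barriers belongs beside these: the barrier in electronic energy above the separated molecules at B3LYP-D3(BJ)/def2-SVP in the gas phase for the bromo member, -0.8 kcal/mol, is higher than that for the pentafluorophenyl member, -3.6 kcal/mol.

That leaves the two oxygens that take the new bonds. At O5, the charge on O5 at the transition state of the pentafluorophenyl member, -0.46 e, is more negative than that at the transition state of the bromo member, -0.42 e. At O3, the charge on O3 at the transition state of the bromo member, -0.30 e, is more positive than that at the transition state of the pentafluorophenyl member, -0.34 e. Does the charge on O3 go along with the barrier in this pair?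

In this pair the lower barrier in electronic energy above the separated molecules at ωB97M-V/def2-TZVP//B3LYP-D3(BJ)/def2-SVP in the gas phase goes with the more negative charge on O3 at the transition state.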